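Look at the reactant `C/[CH:1]=[C:7](\O)[N:5](N)[CH:4]=O` with me and read off what sits where. C1 is an alkene carbon that carries a methyl group and a hydrogen. Its partner in the double bond, C7, bears a hydroxyl group and is bonded to the nitrogen N5. That nitrogen carries an amino group and the formyl carbon C4, whose own oxygen stays on it throughout. Now compare the product `C[CH:1]([CH:4]=O)/[C:7](O)=[N:5]/N`. What has moved? The formyl group. C4-C1 forms, N5-C4 breaks, C7-C1 drops to a single bond and N5-C7 rises to a double bond. The four reacting atoms C4, N5, C7 and C1 make up a ring of four atoms at the transition state.

What would you expect from the drawings alone? A forecaster who saw only the structures reasoned that a four-membered shift of this kind should be costly. It thought that the carbonyl oxygen on C4 could take up electron density, and that the hydroxyl and amino groups should help C1 attack C4. The forecaster reasoned that the nitrogen-carbonyl bond is polar and that the nitrogen should leave readily, so it expected the breaking of N5-C4 to run ahead of the closing of C4-C1. It pictured the formyl carbon bridging nitrogen and carbon near the middle of the path, and it expected one smooth stage.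

Two conventions, and then we walk the path. On energies: energies are given in electronic energy at B3LYP-D3(BJ)/def2-SVP in the gas phase, unless something else is named, and a barrier is counted from the minimum at the reactant end of the path. On the electronic descriptors: charges are IAO charges and bond orders are Wiberg bond orders in the IAO basis.

Where do the atoms stand a quarter of the way in? Keep your eye on the distance from the formyl carbon to C1 and on its bond to nitrogen: at 25% of the stretch of the path in which the bonds change the electronic energy at B3LYP-D3(BJ)/def2-SVP in the gas phase is 23.7 kcal/mol above the minimum at the reactant end of the path, with C4-C1 at 2.51 Å (bond order 0.09), N5-C4 at 1.43 Å (1.01).

Next, watch the same two bonds at the top of the profile. The calculation gives this place on the path as follows: at 58% of that stretch the energy is 44.2 kcal/mol, with C4-C1 at 1.93 Å (bond order 0.54), N5-C4 at 1.58 Å (0.73). This is the saddle point, for which the calculation gives a barrier of 44.2 kcal/mol in electronic energy above the minimum at the reactant end of the path at B3LYP-D3(BJ)/def2-SVP in the gas phase. With the second functional on the same geometry it gives a barrier of 42.9 kcal/mol in electronic energy above the minimum at the reactant end of the path at ωB97M-V/def2-TZVP//B3LYP-D3(BJ)/def2-SVP in the gas phase.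

Now you can settle the accounts one by one. On the height: the blind forecast of 33.0 kcal/mol for the barrier in electronic energy above the minimum at the reactant end of the path at B3LYP-D3(BJ)/def2-SVP in the gas phase lies 11.2 kcal/mol under the calculated value. On the place of the saddle point: the blind forecast that the transition state would be central holds: judged by how far the bond changes have come, the transition state is central. How do the two bonds compare there? The calculation says that at the transition state, C4-C1 is further along than N5-C4. On the sequence along the whole path: the blind forecast that N5-C4 would change before C4-C1 along the path has the numbers leaning against it: they put C4-C1 ahead, though not by enough on every measure for a firm call. And on the form of the path: the forecast that the path would run in one stage holds: along the path the bonds change in one stage.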